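`CC[S+:6]([CH2:2][CH3:8])[CH-:9]c1ccco1`

The bonds to be made and broken are H8-C9, H8-C8 and C2-S6, in the step as drawn: `CC[S+:6]([CH2:2][CH3:8])[CH-:9]c1ccco1>>[CH2:8]=[CH2:2].CC[S:6][CH2:9]c1ccco1`. As drawn, from left to right, this step is an alpha',beta elimination of a free sulfonium ylide over five centres, the ylide carbon taking the beta hydrogen, giving an alkene and a sulfide.

The left side is a single molecule, a sulfonium ylide with a positive formal charge on S6 and a negative formal charge on C9, the carbon bonded to it. C9 carries one hydrogen and a furan ring. S6 carries two ethyl groups, and one of them takes part: C2 is its methylene carbon, bonded to S6, and C8 is its methyl carbon, with three hydrogens, H8 among them. The right side is two molecules. One is ethene, made of C8 and C2, each a methylene end. The other is a neutral sulfide, with S6 bonded to two carbons where the ylide had three. The H8-C9 bond is new, and C9 now has two hydrogens. H8-C8 is lost, leaving C8 with two hydrogens. C2-S6 breaks, which parts the ethene unit from sulfur. C8-C2 rises to a double bond. Both formal charges are gone from the right side.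

The class is one in which one molecule becomes two; both reaction energies are differences between the separate, relaxed molecules of the two sides, product side less reactant side; geometries, harmonic frequencies and energies are all computed at B3LYP-D3(BJ)/def2-SVP in the gas phase; the free energies refer to 298.15 K and to ideal gases at 1 atm each; by the entropy term is meant minus the temperature times the step's change of entropy: plus where entropy falls, minus where it rises. This step has an electronic reaction energy of -15.1 kcal/mol; in free energy it stands at -28.2 kcal/mol: a correction of -13.1 kcal/mol. One molecule ends as two, so vibration has turned into free motion: the entropy term alone comes to -11.9 kcal/mol; beside the entropy term stands -1.2 kcal/mol of zero-point energy and thermal enthalpy. Over all 8,900 computed steps in which one molecule becomes two, whatever their class, none larger than 27 non-hydrogen atoms, the corrections have -15.2 kcal/mol as their median, and four in five of them lie from -17.1 kcal/mol to -13.4 kcal/mol; for a step whose class is not counted, that gives the rule by the count of molecules: electronic reaction energy less 15.2 kcal/mol, margin 1.9 kcal/mol. That margin comes from the steps counted, most of which lose a small molecule, and does not hold for every class: many steps that split a molecule take off about 18 kcal/mol. Counting this class alone, 62 steps give a median correction of -13.0 kcal/mol, four in five between -13.9 kcal/mol and -12.0 kcal/mol; the step told here stands inside that range. To estimate the reaction energy in free energy of a further step of this class, take 13.0 kcal/mol off its electronic reaction energy and allow a margin of 1.0 kcal/mol, and at least four in five of the counted corrections lie that near the median; the margins told here describe the correction's spread, not the reaction energy's accuracy. On this step, by the count of molecules alone, -15.1 kcal/mol less 15.2 kcal/mol gives -30.3 kcal/mol, which lies 2.1 kcal/mol from the computed -28.2 kcal/mol: outside the count's margin of 1.9 kcal/mol. The class's rule yields -15.1 kcal/mol less 13.0 kcal/mol, that is -28.1 kcal/mol, and leaves 0.1 kcal/mol to the computed -28.2 kcal/mol: inside the class's margin of 1.0 kcal/mol; here the class's rule comes nearer.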